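Which bonds have to be made and broken in `C[C:8]1=[CH:7][CH2:9][O:3][S@:5](=O)[CH2:1]1>>C[C:8]([CH:7]=[CH2:9])=[CH2:1].O=[S:5]=[O:3]`, and what barrier does the step have?

As drawn, from left to right, this step is a retro-hetero-Diels-Alder loss of sulfur dioxide from a sultine to a diene.

C1-S5 and C9-O3 are the two bonds that break. No pair of atoms that stands unbonded in the reactant ends up bonded. What has to be made is bond order on links already present. The reactant is a six-membered ring, running C1, C8, C7, C9, O3, S5 and back to C1. Its one carbon-carbon double bond is C8-C7. C8 carries a methyl group, the only carbon substituent on the ring, and C7 carries one hydrogen. C1 and C9 are both methylene groups: C1 stands between C8 and S5, C9 between C7 and O3. S5 is a stereogenic sulfur, bonded to C1 and O3 and bearing a second oxygen by a double bond outside the ring. O3 has single bonds only, one to S5 and one to C9. The two breaking bonds are the ones that tie the sulfur-oxygen unit to the four-carbon chain C1, C8, C7, C9.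

C1-C8 rises to a double bond, C7-C9 rises to a double bond, and C8-C7 drops to a single bond. O3-S5 rises to a double bond. The new carbon-carbon double bonds leave C1 and C9 as terminal methylene ends, with the methyl group still on C8, and S5 now bears two doubly bonded oxygens, one of them O3, and is no longer stereogenic.

Geometries from B3LYP-D3(BJ)/def2-SVP; on them electronic energies in the gas phase, barriers from the reactant at its lowest located minimum. At B3LYP/def2-SVP this step's barrier is 20.5 kcal/mol, at B3LYP-D3(BJ)/def2-SVP 19.4 kcal/mol: a move by -1.1 kcal/mol. For that change the class's median is -0.5 kcal/mol over 82 steps computed alike; eight of ten lie between -2.0 kcal/mol and +0.2 kcal/mol; this step lies inside that span. A small median move, -0.5 kcal/mol: what counts on a next step of this class computed alike is the allowance, 1.5 kcal/mol around the barrier at B3LYP/def2-SVP with the median added: it held in eight of ten or more of these steps. For this step the sum is 20.0 kcal/mol and the barrier at B3LYP-D3(BJ)/def2-SVP 19.4 kcal/mol: 0.6 kcal/mol apart, within the allowance; taken as it is, the barrier at B3LYP/def2-SVP misses that at B3LYP-D3(BJ)/def2-SVP by 1.1 kcal/mol; this step is one of the 82 steps counted.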